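In `COC(=O)[c:5]1[cH:9][cH:2]o[cH:6]1` the ester group stands on C5, and C5 is bonded to C6 and to C9. C6 and C2 are the two ring carbons that carry the ring oxygen, and each of them also carries one hydrogen. In `FC[CH:3]=[O:1]` the fluoromethyl group stands on C3, which is doubly bonded to O1.

The step as drawn is `COC(=O)[c:5]1[cH:9][cH:2]o[cH:6]1.FC[CH:3]=[O:1]>>COC(=O)[C:5]1=[CH:9][C@@H:2]2O[C@H:6]1[C@H:3](CF)[O:1]2`. Two new bonds join the molecules: C6-C3 forms, and C2-O1 forms. C3-O1 drops to a single bond. C6-C5 drops to a single bond, C9-C2 drops to a single bond, and C5-C9 rises to a double bond. The ring oxygen stays bonded to C2 and C6.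

The step drawn here, read from left to right, is a hetero-Diels-Alder reaction of a diene with a heterodienophile.

Where was the saddle point of this step found? The saddle point and the minima on both sides were optimised at B3LYP-D3(BJ)/def2-SVP in gas phase. At the saddle point the reacting atoms form a ring of six atoms, and its shape is endo.

How high does the saddle point lie, and where do the two sides of the step stand? What follows is electronic energy at B3LYP-D3(BJ)/def2-SVP in the gas phase, with each barrier counted from the separated molecules, wherever nothing else is named. The calculation gives a 19.5 kcal/mol barrier above the separated molecules, in electronic energy at B3LYP-D3(BJ)/def2-SVP in the gas phase. For the two sides it has a reaction energy that comes to 2.4 kcal/mol between the separate, relaxed molecules of the two sides, in electronic energy at B3LYP-D3(BJ)/def2-SVP in the gas phase.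

What does a single point at B3LYP-D3(BJ)/6-31G(d) give on those optimised structures? This step now has an 18.4 kcal/mol barrier above the separated molecules, in electronic energy at B3LYP-D3(BJ)/6-31G(d)//B3LYP-D3(BJ)/def2-SVP in the gas phase. Between its two sides stands a reaction energy that comes to 0.6 kcal/mol between the separate, relaxed molecules of the two sides, in electronic energy at B3LYP-D3(BJ)/6-31G(d)//B3LYP-D3(BJ)/def2-SVP in the gas phase. In electronic energy in the gas phase, the change from B3LYP-D3(BJ)/def2-SVP to B3LYP-D3(BJ)/6-31G(d)//B3LYP-D3(BJ)/def2-SVP lowers the barrier, counted from the separated molecules, by 1.1 kcal/mol.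

And a single point at B3LYP/6-31G(d), on those structures again? Here the step has a 25.9 kcal/mol barrier above the separated molecules, in electronic energy at B3LYP/6-31G(d)//B3LYP-D3(BJ)/def2-SVP in the gas phase. Its two sides are separated by a reaction energy that comes to 7.5 kcal/mol between the separate, relaxed molecules of the two sides, in electronic energy at B3LYP/6-31G(d)//B3LYP-D3(BJ)/def2-SVP in the gas phase. In electronic energy in the gas phase, the change from B3LYP-D3(BJ)/def2-SVP to B3LYP/6-31G(d)//B3LYP-D3(BJ)/def2-SVP raises the barrier, counted from the separated molecules, by 6.4 kcal/mol.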